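Start with the groups around the reacting atoms in `[CH:9]#[N+:1][NH-:8].O=S(=O)(c1ccc(Cl)cc1)[C:3]#[N:5]>>O=S(=O)(c1ccc(Cl)cc1)[c:3]1[nH:8][n:1][cH:9][n:5]1`. C3 carries a sulfonyl group, whose sulfur also bears a chlorophenyl ring, and C3 is triple-bonded to N5. In the other molecule, the chain runs from C9 through N1 to N8. C9 and N8 each carry one hydrogen at the ends of that chain, N1 has a positive formal charge and N8 a negative one.

Partner A is `[CH:9]#[N+:1][NH-:8]`, which bears N1, N8 and C9, and partner B is `[N:5]#[C:3]S(=O)(=O)c1ccc(Cl)cc1`, which bears C3 and N5.

As drawn, from left to right, this step is a 1,3-dipolar cycloaddition of a nitrile imine to a nitrile.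

Two bonds form, C9-N5 and N8-C3. The product is a five-membered ring of C3, N8, N1, C9 and N5, with the sulfonyl group on C3 and the hydrogen still on N8.

How far apart are the atoms of the new bonds at the saddle point? The optimised structure has 2.41 Å for C9-N5 and 2.08 Å for N8-C3 at the transition state.

Now for the bonds themselves. Charges are IAO charges and bond orders are Wiberg bond orders in the IAO basis, at B3LYP-D3(BJ)/def2-SVP. The two new bonds stand at a C9-N5 bond order of 0.20 at the transition state and an N8-C3 bond order of 0.30. What has become of the bonds already in place? The same structure has an N1-N8 bond order of 1.40, a C9-N1 bond order of 2.26 and an N5-C3 bond order of 2.62.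

Where between the two ends does this structure lie? The two forming bonds have made 19% of their change in bond order on average, and the transition state is early. Does the path pass through an intermediate? The path has a single stage.

Which partner gives electrons? Partner A has given up 0.19 e of charge at the transition state, and partner B has taken up 0.19 e of charge at the transition state.

Energies come next. Barriers are counted from the separated molecules; unless something else is named they are given in free energy (low modes after Grimme, 1 atm), in the gas phase, at ωB97M-V/def2-TZVP//B3LYP-D3(BJ)/def2-SVP.

What does it cost to bend each partner into shape? In the calculation, the electronic distortion energy of partner A at B3LYP-D3(BJ)/def2-SVP in the gas phase, 12.6 kcal/mol, is larger than that of partner B, 5.5 kcal/mol. The two bent partners then meet with an electronic interaction energy of -20.2 kcal/mol between the two distorted partners at the transition state at B3LYP-D3(BJ)/def2-SVP in the gas phase.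

How high is the barrier? The computed climb comes to a barrier of 16.2 kcal/mol in free energy (low modes after Grimme, 1 atm) above the separated molecules at ωB97M-V/def2-TZVP//B3LYP-D3(BJ)/def2-SVP in the gas phase.

Where does the step end? The ring closes with a reaction energy of -73.9 kcal/mol in free energy (low modes after Grimme, 1 atm) between the separate, relaxed molecules of the two sides at ωB97M-V/def2-TZVP//B3LYP-D3(BJ)/def2-SVP in the gas phase.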